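`CC(=O)/[CH:8]=[N+:6](/C)[O-:2].N#CC[N:4]=[CH2:9]`

Five atoms make up the ring in which the bonds change, O2, N6, C8, C9 and N4, and the reaction as drawn is `CC(=O)/[CH:8]=[N+:6](/C)[O-:2].N#CC[N:4]=[CH2:9]>>CC(=O)[C@H:8]1[N:6](C)[O:2][N:4](CC#N)[CH2:9]1`. As drawn, from left to right, this step is a 1,3-dipolar cycloaddition of a nitrone to an imine. This way round is one of two ways in which these two partners could add; calculation alone does not settle which way such partners take in an experiment.

What exactly stands on the left? C8 bears an acetyl group and a double bond to N6; N6 bears a methyl group and O2, and it carries the formal positive charge, with the formal negative charge on O2. In the partner, C9 is a methylene end, double-bonded to N4, and N4 bears the cyanomethyl group. Which bonds have to change? C8-C9 forms and O2-N4 forms; C8-N6 drops to a single bond, and C9-N4 drops to a single bond. The saddle point at issue is exo, with the acetyl carbonyl group s-trans to the reacting C8-N6 double bond.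

A careful reader now has to ask several things. How high is the barrier of this saddle point? Counted from where? What happens to the figure under another level of theory, and under a solvent model? Where does the path end?

Every number needs its terms. The setting, unless another is named: electronic energy, ωB97M-V/def2-TZVP//B3LYP-D3(BJ)/def2-SVP, the gas phase, with a barrier measured from the separated molecules. On those terms the calculation finds a 21.0 kcal/mol barrier at ωB97M-V/def2-TZVP//B3LYP-D3(BJ)/def2-SVP in the gas phase, in electronic energy, above the separated molecules.

The two partners can also start from their complex, the minimum at the reactant end of the path. Starting there, the path shows a 28.0 kcal/mol barrier at ωB97M-V/def2-TZVP//B3LYP-D3(BJ)/def2-SVP in the gas phase, in electronic energy, above the complex of the two partners. How far apart do the two zeros lie? Counted from the complex of the two partners the barrier in electronic energy at B3LYP-D3(BJ)/def2-SVP in the gas phase is 9.8 kcal/mol higher than counted from the separated molecules. The depth of the complex is no sharp number here: in a double-zeta basis close partners borrow each other's basis functions, and that lowers both the complex and the transition state by a few kcal/mol against the separated molecules.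

Next comes the method. Keep the structures, change only the way the energy is evaluated: what becomes of the barrier? Level after level on the same structures (the saddle point and the minima on both sides, from B3LYP-D3(BJ)/def2-SVP), the barrier in electronic energy above the separated molecules in the gas phase reads 15.6 kcal/mol at B3LYP-D3(BJ)/def2-SVP, 20.3 kcal/mol at M06-2X/6-311+G(d,p), 23.0 kcal/mol at M06-2X/def2-TZVP, 16.7 kcal/mol at ωB97X-D/def2-SVP and 21.0 kcal/mol at ωB97M-V/def2-TZVP.

Each shift has to be read against the level that supplied the geometry. From B3LYP-D3(BJ)/def2-SVP to M06-2X/6-311+G(d,p)//B3LYP-D3(BJ)/def2-SVP the barrier, counted from the separated molecules, rises by 4.7 kcal/mol; both barriers are in electronic energy in the gas phase. The second comparison runs the same way: from B3LYP-D3(BJ)/def2-SVP to M06-2X/def2-TZVP//B3LYP-D3(BJ)/def2-SVP the barrier, counted from the separated molecules, rises by 7.4 kcal/mol; both barriers are in electronic energy in the gas phase. The third completes the set: from B3LYP-D3(BJ)/def2-SVP to ωB97X-D/def2-SVP//B3LYP-D3(BJ)/def2-SVP the barrier, counted from the separated molecules, rises by 1.1 kcal/mol; both barriers are in electronic energy in the gas phase.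

One question about the setting remains open: what does a continuum around the molecules do? Going from the gas phase to a conductor-like polarizable continuum model of acetonitrile at B3LYP-D3(BJ)/def2-SVP, in electronic energy, raises the barrier, counted from the separated molecules, by 3.0 kcal/mol. The second model of that solvent gives its own answer: going from the gas phase to the SMD (solvation model based on density) continuum model of acetonitrile at B3LYP-D3(BJ)/def2-SVP, in electronic energy, raises the barrier, counted from the separated molecules, by 1.9 kcal/mol. Another solvent comes next. Going from the gas phase to a conductor-like polarizable continuum model of toluene at B3LYP-D3(BJ)/def2-SVP, in electronic energy, raises the barrier, counted from the separated molecules, by 1.7 kcal/mol. Its second model completes the comparison: going from the gas phase to the SMD (solvation model based on density) continuum model of toluene at B3LYP-D3(BJ)/def2-SVP, in electronic energy, raises the barrier, counted from the separated molecules, by 1.4 kcal/mol.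

Where, finally, does the step lead? The calculation reports a 13.2 kcal/mol reaction energy at B3LYP-D3(BJ)/def2-SVP in the gas phase, in electronic energy, between the minima at the two ends of the path. The same path carries a 6.0 kcal/mol reaction energy at ωB97M-V/def2-TZVP//B3LYP-D3(BJ)/def2-SVP in the gas phase, in electronic energy, between the minima at the two ends of the path.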